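`C[C:7]1(C)[C:4](=O)[O:2][C@@H:6]1C1CC1`

Look first at what sits where. The reactant holds a four-membered ring. C7 carries two methyl groups, C4 carries the carbonyl oxygen and is bonded to O2, and C6 carries a cyclopropyl group and one hydrogen. Here is the step as drawn: `C[C:7]1(C)[C:4](=O)[O:2][C@@H:6]1C1CC1>>C[C:7](C)=[C:4]=O.C1CC1[CH:6]=[O:2]`. The step drawn here, read from left to right, is a [2+2] cycloreversion of a beta-lactone to a ketene and a carbonyl compound.

What has to change? C7-C6 breaks and O2-C4 breaks. C7-C4 rises to a double bond, and C6-O2 rises to a double bond. You finish with a ketene carrying the two methyl groups and an aldehyde carrying the cyclopropyl group.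

What would you expect from these structures alone? One would expect the two methyl groups on C7 to ease the step. The forecaster reasoned that the cyclopropyl group on C6 would ease it further. Opening the ring should be the main gain, and making a ketene should cost energy. The forecaster expected a barrier eased by these groups and a reaction energy on the positive side.

Now to the calculation, and first to its terms. Energies are given in electronic energy at ωB97M-V/def2-TZVP//B3LYP-D3(BJ)/def2-SVP in the gas phase, unless something else is named, and a barrier is counted from the reactant at its lowest located minimum. How high is the climb? The calculation arrives at a barrier in electronic energy above the reactant at its lowest located minimum at ωB97M-V/def2-TZVP//B3LYP-D3(BJ)/def2-SVP in the gas phase that comes to 59.2 kcal/mol. The blind forecast of 41.0 kcal/mol for the barrier in electronic energy above the reactant at its lowest located minimum at ωB97M-V/def2-TZVP//B3LYP-D3(BJ)/def2-SVP in the gas phase was 18.2 kcal/mol too low.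

But which barrier do you mean? Start with the zero-point energy. You then have a barrier in electronic energy with zero-point energy above the reactant at its lowest located minimum at ωB97M-V/def2-TZVP//B3LYP-D3(BJ)/def2-SVP in the gas phase that comes to 56.0 kcal/mol. Next, take the enthalpy. Here the step stands at a barrier in enthalpy above the reactant at its lowest located minimum at ωB97M-V/def2-TZVP//B3LYP-D3(BJ)/def2-SVP in the gas phase that comes to 56.5 kcal/mol. Then comes free energy in its harmonic form. You read a barrier in free energy (harmonic, 1 atm) above the reactant at its lowest located minimum at ωB97M-V/def2-TZVP//B3LYP-D3(BJ)/def2-SVP in the gas phase that comes to 55.0 kcal/mol. And with the low modes handled after Grimme? That treatment leaves you with a barrier in free energy (low modes after Grimme, 1 atm) above the reactant at its lowest located minimum at ωB97M-V/def2-TZVP//B3LYP-D3(BJ)/def2-SVP in the gas phase that comes to 55.4 kcal/mol.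

What is left to choose? The standard state of a dissolved species is the reference concentration at which its free energy is quoted, conventionally unit molarity. On that footing the step stands at a barrier in free energy (harmonic, 1 M) above the reactant at its lowest located minimum at ωB97M-V/def2-TZVP//B3LYP-D3(BJ)/def2-SVP in the gas phase that comes to 55.0 kcal/mol. With the low modes treated as before, you arrive at a barrier in free energy (low modes after Grimme, 1 M) above the reactant at its lowest located minimum at ωB97M-V/def2-TZVP//B3LYP-D3(BJ)/def2-SVP in the gas phase that comes to 55.4 kcal/mol.

Now keep the geometries and change the method. With the saddle point and the minima on both sides kept as optimised at B3LYP-D3(BJ)/def2-SVP, the barrier in electronic energy above the reactant at its lowest located minimum in the gas phase comes to 53.0 kcal/mol at B3LYP-D3(BJ)/def2-SVP, 49.5 kcal/mol at B3LYP-D3(BJ)/def2-TZVP, 60.5 kcal/mol at M06-2X/6-31G(d), 58.8 kcal/mol at PBE0-D3(BJ)/def2-SVP and 59.2 kcal/mol at ωB97M-V/def2-TZVP. Each of these can be set against the method that produced the geometries. Take the larger basis first. Set against B3LYP-D3(BJ)/def2-SVP, B3LYP-D3(BJ)/def2-TZVP//B3LYP-D3(BJ)/def2-SVP lowers the barrier, counted from the reactant at its lowest located minimum, by 3.5 kcal/mol, both in electronic energy in the gas phase. Then take the other functional with the same basis. Set against B3LYP-D3(BJ)/def2-SVP, PBE0-D3(BJ)/def2-SVP//B3LYP-D3(BJ)/def2-SVP raises the barrier, counted from the reactant at its lowest located minimum, by 5.9 kcal/mol, both in electronic energy in the gas phase. One comparison remains. Set against B3LYP-D3(BJ)/def2-SVP, M06-2X/6-31G(d)//B3LYP-D3(BJ)/def2-SVP raises the barrier, counted from the reactant at its lowest located minimum, by 7.5 kcal/mol, both in electronic energy in the gas phase.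

Where does the step lead? The path closes with a 29.0 kcal/mol reaction energy in electronic energy between the minima at the two ends of the path at ωB97M-V/def2-TZVP//B3LYP-D3(BJ)/def2-SVP in the gas phase. Beside it stands a 24.7 kcal/mol reaction energy in electronic energy between the minima at the two ends of the path at B3LYP-D3(BJ)/def2-SVP in the gas phase. And once the two products have moved apart? The answer is a 33.9 kcal/mol reaction energy in electronic energy between the separate, relaxed molecules of the two sides at ωB97M-V/def2-TZVP//B3LYP-D3(BJ)/def2-SVP in the gas phase. The blind forecast of 8.0 kcal/mol for the reaction energy in electronic energy between the separate, relaxed molecules of the two sides at ωB97M-V/def2-TZVP//B3LYP-D3(BJ)/def2-SVP in the gas phase was 25.9 kcal/mol too low.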